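Let's start with what you can read straight off the drawing: `CC(=O)N1[CH2:9][CH:7]=[C:3](c2ccccc2Cl)[CH2:4]1>>CC(=O)n1[cH:9][cH:7][c:3](-c2ccccc2Cl)[cH:4]1.[H][H]`. The ring nitrogen carries an acetyl group. On either side of that nitrogen you find a methylene carbon, C4 and C9, and the named hydrogens are H4 on C4 and H9 on C9. Next to C4 stands C3, which bears the chlorophenyl group; next to C9 stands C7, which bears a hydrogen. C3 and C7 share the double bond of the ring. What has to change? H9-H4 forms, H9-C9 breaks and C4-H4 breaks. The step drawn here, read from left to right, is a loss of dihydrogen from a five-membered ring (a 1,4-elimination across the ring).

What would one expect from these structures alone? The forecaster reasoned that two strong carbon-hydrogen bonds must be largely broken before the new bond compensates. It argued that the acetyl group should draw the nitrogen lone pair away from the ring, so the payoff from the new ring should be limited and should arrive late. It judged the size of the barrier from these two points. The forecaster expected C4-H4 to change before H9-C9. It reasoned, mistakenly, that character developing at C4 would spread into the aryl ring on C3, whereas C9 would have the unsubstituted C7 beside it; in fact it is character at C9, not C4, that can reach the aryl ring through the double bond. It expected the transition state to be central, with both carbon-hydrogen bonds stretched. And it expected a path in one stage over a single saddle, with no intermediate.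

Now walk the path with me. Energies are given in electronic energy at B3LYP-D3(BJ)/def2-SVP in the gas phase and a barrier is counted from the minimum at the reactant end of the path, unless something else is named. The bond orders are of Wiberg's kind, in the IAO basis. Keep your eye on H9, H4, C9 and C4: once 27% of the stretch of the path in which the bonds change lies behind, the electronic energy at B3LYP-D3(BJ)/def2-SVP in the gas phase has come to 53.6 kcal/mol above the minimum at the reactant end of the path; H9-H4 measures 1.25 Å (bond order 0.24), H9-C9 measures 1.42 Å (0.63), C4-H4 measures 1.40 Å (0.64).

Where does the transition state lie? The transition state lies at 37% of the stretch of the path in which the bonds change. The blind forecast that the transition state would be central holds: judged by how far the bond changes have come at the transition state, 46% on average (under 40% early, over 60% late), the transition state is central; the per cent of the stretch says where it lies on the way, which is another measure.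

Do H9-C9 and C4-H4 change one after the other? The blind forecast that C4-H4 would change before H9-C9 along the path does not hold: along the path H9-C9 and C4-H4 change together. H9-C9 and C4-H4 are about equally far along at the transition state.

And how does H9-H4 go with them? Along the path H9-C9 and H9-H4 change together, and along the path C4-H4 and H9-H4 change together.

How many stages do you count? The blind forecast that the path would run in one stage holds: along the path the bonds change in one stage.

How high is the transition state, then? The calculation gives a barrier of 60.1 kcal/mol in electronic energy above the minimum at the reactant end of the path at ωB97M-V/def2-TZVP//B3LYP-D3(BJ)/def2-SVP in the gas phase. Your path's own figure is a barrier of 56.8 kcal/mol in electronic energy above the minimum at the reactant end of the path at B3LYP-D3(BJ)/def2-SVP in the gas phase. The blind forecast of 46.0 kcal/mol for the barrier in electronic energy above the minimum at the reactant end of the path at B3LYP-D3(BJ)/def2-SVP in the gas phase came out 10.8 kcal/mol too low.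

Now return to H9-H4, H9-C9 and C4-H4 once more: once 76% of the stretch of the path in which the bonds change lies behind, the electronic energy at B3LYP-D3(BJ)/def2-SVP in the gas phase has come to 38.6 kcal/mol above the minimum at the reactant end of the path; H9-H4 measures 0.78 Å (bond order 0.86), H9-C9 measures 1.92 Å (0.09), C4-H4 measures 1.89 Å (0.10). The path goes on beyond the point at 76% of that stretch: the energy there is still 25.6 kcal/mol above the minimum at the product end of the path. The step has a 13.0 kcal/mol reaction energy in electronic energy between the minima at the two ends of the path at B3LYP-D3(BJ)/def2-SVP in the gas phase.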